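`C[Si](C)(C)[N:6]=[N+:5]=[N-:2].CN(C)[CH:7]=[CH2:9]`

Student: When somebody quotes the barrier of this cycloaddition, which number do they mean?

Tutor: Begin with the ring of five atoms in which the bonds change: N6, N5 and N2 of the silyl azide `C[Si](C)(C)N=[N+]=[N-]`, and C7 and C9 of the enamine `C=CN(C)C`. With labels the step is `C[Si](C)(C)[N:6]=[N+:5]=[N-:2].CN(C)[CH:7]=[CH2:9]>>CN(C)[C@H:7]1[N:6]([Si](C)(C)C)[N:5]=[N:2][CH2:9]1`. N6 carries the trimethylsilyl group and C7 carries the dimethylamino group. Two new bonds close the ring: N6-C7 forms and N2-C9 forms. Within the alkene, C7-C9 drops to a single bond, and within the azide N6-N5 drops to a single bond. The product `CN(C)[C@@H]1CN=NN1[Si](C)(C)C` is a five-membered ring that keeps one double bond between nitrogen atoms.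

That describes a single saddle point. How high does it lie, and above what? What does the same geometry give when the energy is evaluated at other levels? Before any energy appears, a convention has to be fixed: what follows is electronic energy at ωB97M-V/def2-TZVP on geometries from B3LYP-D3(BJ)/def2-SVP in the gas phase wherever nothing else is named, with each barrier counted from the separated molecules.

Under that convention the calculation gives a barrier of 20.9 kcal/mol in electronic energy above the separated molecules at ωB97M-V/def2-TZVP//B3LYP-D3(BJ)/def2-SVP in the gas phase.

Now the starting point of the count. From where else can the climb be counted, once the two molecules have met? For that second starting point the computed value is a barrier of 24.2 kcal/mol in electronic energy above the complex of the two partners at ωB97M-V/def2-TZVP//B3LYP-D3(BJ)/def2-SVP in the gas phase. A quoted number has to name its zero. At the geometry's own level, counted from the complex of the two partners the barrier in electronic energy at B3LYP-D3(BJ)/def2-SVP in the gas phase is 5.0 kcal/mol higher than counted from the separated molecules. One caution: in a basis of this size each partner borrows the other's basis functions once the two are close, which lowers the complex and the transition state by a few kcal/mol against the separated molecules (basis-set superposition).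

Next the level of theory. How does the climb from the separated molecules come out when the structures stay fixed and only the energy evaluation changes? Side by side, with the saddle point and the minima on both sides kept as optimised at B3LYP-D3(BJ)/def2-SVP, the barrier in electronic energy above the separated molecules in the gas phase comes to 14.9 kcal/mol at B3LYP-D3(BJ)/def2-SVP, 15.2 kcal/mol at PBE0-D3(BJ)/def2-SVP, 17.9 kcal/mol at PBE0-D3(BJ)/def2-TZVP, 18.9 kcal/mol at ωB97X-D/def2-SVP and 20.9 kcal/mol at ωB97M-V/def2-TZVP. Each of these can also be set against the geometry's own level. For the first alternative, in electronic energy in the gas phase, the change from B3LYP-D3(BJ)/def2-SVP to PBE0-D3(BJ)/def2-SVP//B3LYP-D3(BJ)/def2-SVP moves the barrier, counted from the separated molecules, by 0.3 kcal/mol, which counts as about the same. Going on, in electronic energy in the gas phase, the change from B3LYP-D3(BJ)/def2-SVP to PBE0-D3(BJ)/def2-TZVP//B3LYP-D3(BJ)/def2-SVP raises the barrier, counted from the separated molecules, by 3.0 kcal/mol. Finally, in electronic energy in the gas phase, the change from B3LYP-D3(BJ)/def2-SVP to ωB97X-D/def2-SVP//B3LYP-D3(BJ)/def2-SVP raises the barrier, counted from the separated molecules, by 4.0 kcal/mol.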